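The drawing to start from is `CCOC(=O)c1ccc[c:2]([N+:9]#[C-:5])c1>>CCOC(=O)c1ccc[c:2]([C:5]#[N:9])c1`. On the left, ring carbon C2 carries the isocyano group through its nitrogen N9, and the terminal carbon C5 stands at the outer end of that group with no other neighbour. C5 carries the formal negative charge and N9 the formal positive one. The ethyl ester sits on the same benzene ring, meta to C2. On the right, C2 carries C5 and N9 is the outer atom. The step drawn here, read from left to right, is a rearrangement of an isocyanide to a nitrile. C2-C5 forms and C2-N9 breaks, while the ring stays as drawn.

From the structures one would expect the ring to slide as a whole from one end of the group to the other. The forecaster reasoned that the ring must bridge N9 and C5 on the way, and that C5 must pass from a carbene-like state to that of a normal carbon. The forecaster thought that the pi system of the ring should ease the bridged arrangement. The forecaster judged that the ester should nudge the barrier up slightly, because it should act from the meta position by induction alone. The step as a whole would run strongly downhill. The forecaster reasoned that the nitrile should be the much more stable side, with its carbon-carbon single bond and full triple bond set against the charge separation of the isocyanide. The forecaster assumed that the ester would have little influence on that difference.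

For what follows, the level is ωB97M-V/def2-TZVP//B3LYP-D3(BJ)/def2-SVP in the gas phase and the energies are given in electronic energy, unless something else is named; a barrier is counted from the reactant at its lowest located minimum. The calculation finds a 37.2 kcal/mol barrier in electronic energy above the reactant at its lowest located minimum at ωB97M-V/def2-TZVP//B3LYP-D3(BJ)/def2-SVP in the gas phase. Concerning the height of the climb, the blind forecast of 38.0 kcal/mol for the barrier in electronic energy above the reactant at its lowest located minimum at ωB97M-V/def2-TZVP//B3LYP-D3(BJ)/def2-SVP in the gas phase was 0.8 kcal/mol too high, which counts as a hit. The count can also start at the foot of the path itself, which gives a 37.2 kcal/mol barrier in electronic energy above the minimum at the reactant end of the path at ωB97M-V/def2-TZVP//B3LYP-D3(BJ)/def2-SVP in the gas phase.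

Now the same structures with other methods: with the saddle point and the minima on both sides kept as optimised at B3LYP-D3(BJ)/def2-SVP, the barrier in electronic energy above the reactant at its lowest located minimum in the gas phase comes to 42.2 kcal/mol at B3LYP-D3(BJ)/def2-SVP, 38.1 kcal/mol at M06-2X/def2-TZVP, 38.4 kcal/mol at ωB97X-D/6-311+G(d,p) and 37.2 kcal/mol at ωB97M-V/def2-TZVP. Set against the method that produced the geometries, in electronic energy in the gas phase, the change from B3LYP-D3(BJ)/def2-SVP to M06-2X/def2-TZVP//B3LYP-D3(BJ)/def2-SVP lowers the barrier, counted from the reactant at its lowest located minimum, by 4.1 kcal/mol. The third method gives a step of its own: in electronic energy in the gas phase, the change from B3LYP-D3(BJ)/def2-SVP to ωB97X-D/6-311+G(d,p)//B3LYP-D3(BJ)/def2-SVP lowers the barrier, counted from the reactant at its lowest located minimum, by 3.8 kcal/mol.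

That leaves the two ends of the reaction, where the calculation arrives at a reaction energy in electronic energy between the separate, relaxed molecules of the two sides at ωB97M-V/def2-TZVP//B3LYP-D3(BJ)/def2-SVP in the gas phase that comes to -19.7 kcal/mol. The blind forecast of -23.0 kcal/mol for the reaction energy in electronic energy between the separate, relaxed molecules of the two sides at ωB97M-V/def2-TZVP//B3LYP-D3(BJ)/def2-SVP in the gas phase was 3.3 kcal/mol too low.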